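A: Start with what is drawn: `c1ccc(O[CH2:1][C:6][Cl:9])cc1>>c1ccc(O/[CH:1]=[CH:6]/[Cl:9])cc1`. C1 carries the phenoxy oxygen, H1, another hydrogen and C6. C6 is the carbene carbon, bonded to C1 and to Cl9.

B: The phenyl ring and the oxygen are drawn alike on both sides, and Cl9 stays on C6. H1 stands on the carbon next to the carbene carbon. What name does the step have?

A: As drawn, from left to right, this step is a 1,2-shift of hydrogen in a singlet carbene.

B: Which bonds does the drawing change?

A: The H1-C6 bond forms and the H1-C1 bond breaks. C1-C6 rises to a double bond.

B: Then two questions are open. How high is the saddle point between these two structures, and how far does that height move from one kind of energy to the next?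

A: Our convention comes here: energies are given in electronic energy at ωB97M-V/def2-TZVP//B3LYP-D3(BJ)/def2-SVP in the gas phase, unless something else is named, and a barrier is counted from the reactant at its lowest located minimum. For this hydrogen shift the calculation finds a 12.0 kcal/mol barrier in electronic energy above the reactant at its lowest located minimum at ωB97M-V/def2-TZVP//B3LYP-D3(BJ)/def2-SVP in the gas phase.

B: That is the bare electronic energy. What happens once the vibrations enter?

A: Zero-point energy is the vibrational energy that a molecule retains even in its lowest vibrational state. With that term the step has a 9.9 kcal/mol barrier in electronic energy with zero-point energy above the reactant at its lowest located minimum at ωB97M-V/def2-TZVP//B3LYP-D3(BJ)/def2-SVP in the gas phase.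

B: And the enthalpy?

A: Next comes a 9.8 kcal/mol barrier in enthalpy above the reactant at its lowest located minimum at ωB97M-V/def2-TZVP//B3LYP-D3(BJ)/def2-SVP in the gas phase.

B: What about free energy?

A: Here the saddle point carries a 9.9 kcal/mol barrier in free energy (harmonic, 1 atm) above the reactant at its lowest located minimum at ωB97M-V/def2-TZVP//B3LYP-D3(BJ)/def2-SVP in the gas phase. Going from electronic energy to free energy (harmonic, 1 atm) at B3LYP-D3(BJ)/def2-SVP in the gas phase lowers the barrier, counted from the reactant at its lowest located minimum, by 2.1 kcal/mol.

B: How does the treatment of the low modes enter?

A: That treatment leaves the step with a 9.8 kcal/mol barrier in free energy (low modes after Grimme, 1 atm) above the reactant at its lowest located minimum at ωB97M-V/def2-TZVP//B3LYP-D3(BJ)/def2-SVP in the gas phase.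

B: And the standard state?

A: With the other standard state, the calculation has a 9.9 kcal/mol barrier in free energy (harmonic, 1 M) above the reactant at its lowest located minimum at ωB97M-V/def2-TZVP//B3LYP-D3(BJ)/def2-SVP in the gas phase. The same choice with the low modes treated gives a 9.8 kcal/mol barrier in free energy (low modes after Grimme, 1 M) above the reactant at its lowest located minimum at ωB97M-V/def2-TZVP//B3LYP-D3(BJ)/def2-SVP in the gas phase.

B: Where does the step lead?

A: The step has a reaction energy of -58.4 kcal/mol in electronic energy between the minima at the two ends of the path at ωB97M-V/def2-TZVP//B3LYP-D3(BJ)/def2-SVP in the gas phase. The same path shows a reaction energy of -61.9 kcal/mol in electronic energy between the minima at the two ends of the path at B3LYP-D3(BJ)/def2-SVP in the gas phase.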